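`O=[C:5]1[CH2:7][CH:3]=[CH:8][CH2:6][O:2]1>>O=[C:5]=[O:2].[CH2:7]=[CH:3][CH:8]=[CH2:6]`

`CC(=O)N(C)[C:3]1=[CH:8][CH2:6][O:2][C:5](=O)[CH2:7]1>>CC(=O)N(C)[C:3]([CH:8]=[CH2:6])=[CH2:7].O=[C:5]=[O:2]`

Read from left to right, both reactions drawn here are of one class: each is a retro-hetero-Diels-Alder loss of carbon dioxide from a 3,6-dihydro-2-pyranone to a diene.

A single group separates the two structures: the hydrogen member carries hydrogen on C3, and the acetyl(methyl)amino member carries there an acetyl(methyl)amino group, bonded through its nitrogen, which also bears a methyl group and an acetyl group. Each reactant is a six-membered cyclic ester with one carbon-carbon double bond in the ring. Going round the ring, O2 is bonded to the carbonyl carbon C5, C5 to the methylene C7, C7 to C3, C3 by the double bond to C8, C8 to the methylene C6, and C6 back to O2. In both reactions two bonds break, C7-C5 and C6-O2, and no bond forms between atoms that were apart. C7-C3 rises to a double bond, C8-C6 rises to a double bond, O2-C5 rises to a double bond, and C3-C8 drops to a single bond. The changed group stands on C3, which belongs to neither breaking bond and is next to C7, an atom that loses a bond. The products are carbon dioxide, made of C5, O2 and the carbonyl oxygen, and a diene with the chain C7, C3, C8, C6: butadiene for the hydrogen member, and for the acetyl(methyl)amino member the diene bearing the acetyl(methyl)amino group on C3.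

Two barriers that lie 1.0 kcal/mol or less apart count as too close to call; electronic energy and the gas phase hold for every barrier here; one set of geometries, from B3LYP-D3(BJ)/def2-SVP, serves both levels; a barrier means, for both members, the height above the reactant at its lowest located minimum.

At B3LYP-D3(BJ)/def2-SVP, the hydrogen member has a barrier of 40.3 kcal/mol and the acetyl(methyl)amino member one of 32.9 kcal/mol; the acetyl(methyl)amino member's is the lower by 7.4 kcal/mol.

At B3LYP-D3(BJ)/def2-TZVP one finds a barrier of 37.3 kcal/mol for the hydrogen member and of 30.1 kcal/mol for the acetyl(methyl)amino member: the acetyl(methyl)amino member has the lower one, by 7.2 kcal/mol.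

The hydrogen member's barrier moves by -3.0 kcal/mol from B3LYP-D3(BJ)/def2-SVP to B3LYP-D3(BJ)/def2-TZVP, the acetyl(methyl)amino member's by -2.8 kcal/mol; the gap, the acetyl(methyl)amino member's barrier less the hydrogen member's, goes from -7.4 kcal/mol to -7.2 kcal/mol: a move of 0.2 kcal/mol.

Across 387 counted pairs of 306 reactions in this class, the same change of level moves a barrier by 3.0 kcal/mol in the median and a pair's gap by 0.4 kcal/mol, sizes without sign; eight of ten gaps move by 0.8 kcal/mol or less; where the gap is called at B3LYP-D3(BJ)/def2-SVP, in 267 pairs, the order holds at B3LYP-D3(BJ)/def2-TZVP in 244, turns in none and is too close to call in 23; the count holds this pair too.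

Turning to a further pair of the class, the gap at B3LYP-D3(BJ)/def2-TZVP is usually found within 0.8 kcal/mol of the gap at B3LYP-D3(BJ)/def2-SVP; against a gap's 0.4 kcal/mol, a barrier's own median move is 3.0 kcal/mol: twice as much or more; the 0.8 kcal/mol comes from the spread of the gaps' moves and holds nothing of the error of either level.

Here the gap moves by 0.2 kcal/mol and so lies within the 0.8 kcal/mol that eight of ten keep; and the order stands: the lower barrier is the acetyl(methyl)amino member's at B3LYP-D3(BJ)/def2-SVP and at B3LYP-D3(BJ)/def2-TZVP.

How often such an estimate holds was counted on some computed cases of the class; for further cases it may hold less often.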